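What would you think on seeing `O=C1CO[C@H]2C[C@@H]12` asked to give up a hydrogen molecule? The forecaster reasoned that two strong bonds to hydrogen would have to be paid for with only one new bond between the hydrogens in return. It expected the charge-separated product to lie very high in energy. The forecaster argued that the two hydrogens would have to travel toward each other while their bonds to carbon stretched considerably. The forecaster concluded that the barrier should be very high. It also held that the transition state would look like the product side, with the bonds from carbon to hydrogen well stretched and the two hydrogens already close to their final separation.

Let us read the structures for ourselves before any number comes in. Here is the labelled reaction: `O=C1[C@@H]2C[C@@H:1]2[O:5][CH2:9]1>>[H][H].[O-]C1=[CH:9][O+:5]=[C:1]2C[C@@H]12`. You see a five-membered ring that holds a carbonyl group and the oxygen O5, fused to a three-membered ring. Where do the two hydrogens sit? H1 sits on the ring-fusion carbon C1. H9 sits on C9, the carbon between O5 and the carbonyl carbon. C1 and C9 have no bond to each other. Both are bonded to O5. Follow the reacting atoms round, H1, C1, O5, C9, H9, and you have a ring of five atoms. In this step C1-H1 breaks, C9-H9 breaks and H9-H1 forms. What is left behind is `[O-]C1=[CH:9][O+:5]=[C:1]2C[C@@H]12`, drawn with a positive formal charge on O5 and a negative one on the former carbonyl oxygen.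

How does the molecule look at the start? The calculation gives a C1-H1 distance of 1.09 Å at the reactant end of the path and a C9-H9 distance of 1.10 Å. And at the saddle point? There the calculation finds H9-H1 at 0.92 Å and C1-H1 at 1.61 Å and C9-H9 at 1.76 Å at the transition state. Set the hydrogen pair beside its end value, for which the calculation gives an H9-H1 distance of 0.76 Å at the product end of the path. On the two stretched bonds, C1-H1 at the transition state, 1.61 Å, is shorter than C9-H9, 1.76 Å.

How far has each bond changed? A word on definitions comes before that: the charges are IAO charges and the bond orders are of Wiberg's kind, in the IAO basis, at B3LYP-D3(BJ)/def2-SVP. By the calculation, H9-H1 has covered 61% of the way to its product bond order at the transition state, and C1-H1 has covered 64% of the way to its product bond order. For the third bond, C9-H9 has covered 69% of the way to its product bond order. On the average, the three forming and breaking bonds have made 65% of their change in bond order on average. The calculation also gives a synchronicity of 0.97 at the transition state, and the path has a single stage. What of the oxygen between the two carbons? The calculation gives a C9-O5 bond order of 1.18 at the transition state.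

Now you need the energies, and a convention for them: what follows is electronic energy at ωB97M-V/def2-TZVP on geometries from B3LYP-D3(BJ)/def2-SVP in the gas phase wherever nothing else is named, with each barrier counted from the minimum at the reactant end of the path. How high is the climb? The calculation gives a barrier of 101.8 kcal/mol in electronic energy above the minimum at the reactant end of the path at ωB97M-V/def2-TZVP//B3LYP-D3(BJ)/def2-SVP in the gas phase. For the whole step it gives a reaction energy of 91.7 kcal/mol in electronic energy between the minima at the two ends of the path at ωB97M-V/def2-TZVP//B3LYP-D3(BJ)/def2-SVP in the gas phase.

Now take the guesses one at a time. On the barrier: the blind forecast of 94.0 kcal/mol for the barrier in electronic energy above the minimum at the reactant end of the path at ωB97M-V/def2-TZVP//B3LYP-D3(BJ)/def2-SVP in the gas phase came out 7.8 kcal/mol too low. On the hydrogen pair: the blind forecast of 0.92 Å for H9-H1 at the transition state came out exactly right, which counts as a hit. On the bond from C9 to its hydrogen: the forecast of 1.48 Å for C9-H9 came out 0.28 Å too short. On the place of the saddle point along the path: the blind forecast that the transition state would be late holds: this is a late transition state.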